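Bonds to make and break in `Fc1c(F)c(F)c([N:2]=[N+:3]=[N-:8])c(F)c1F.CN(C)[CH:4]=[CH2:5]>>CN(C)[C@@H:4]1[N:8]=[N:3][N:2](c2c(F)c(F)c(F)c(F)c2F)[CH2:5]1`: N2-C5 forms and N8-C4 forms, and nothing breaks outright in the drawing. C4-C5 drops to a single bond, and N2-N3 drops to a single bond. Note to self on who is who: N2 is the azide nitrogen that carries the pentafluorophenyl ring, N3 is the middle nitrogen and N8 is the terminal one. On the alkene, C4 bears the dimethylamino group and C5 is the methylene end. Reading the product, N2 ends up bonded to C5 and N8 to C4. That closes a five-membered ring of N2, N3, N8, C4 and C5, with the pentafluorophenyl ring still on N2 and the dimethylamino group still on C4.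

The step drawn here, read from left to right, is a 1,3-dipolar cycloaddition of an azide to an alkene. At the saddle point the reacting atoms form a ring of five atoms. That saddle point and the minima on both sides were optimised at B3LYP-D3(BJ)/def2-SVP in the gas phase; the other two levels, M06-2X/6-31G(d) and M06-2X/def2-TZVP, are single points on those geometries.

Open questions for these notes: how high does the saddle point stand above the separated molecules at the geometry's own level? What number does each of the other levels give? And what does the energy of the whole step come to at each one?

Unless something else is named, barriers are counted from the separated molecules and given in electronic energy, in the gas phase, at B3LYP-D3(BJ)/def2-SVP. The calculation finds a barrier that comes to 13.7 kcal/mol in electronic energy above the separated molecules at B3LYP-D3(BJ)/def2-SVP in the gas phase. Next comes a barrier that comes to 17.6 kcal/mol in electronic energy above the separated molecules at M06-2X/6-31G(d)//B3LYP-D3(BJ)/def2-SVP in the gas phase. The last entry for the saddle point is a barrier that comes to 23.6 kcal/mol in electronic energy above the separated molecules at M06-2X/def2-TZVP//B3LYP-D3(BJ)/def2-SVP in the gas phase.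

Now the product side, in the same order. The computed step has a reaction energy that comes to -24.0 kcal/mol in electronic energy between the separate, relaxed molecules of the two sides at B3LYP-D3(BJ)/def2-SVP in the gas phase. Beside it I write down a reaction energy that comes to -33.1 kcal/mol in electronic energy between the separate, relaxed molecules of the two sides at M06-2X/6-31G(d)//B3LYP-D3(BJ)/def2-SVP in the gas phase. To close the row, the calculation yields a reaction energy that comes to -24.2 kcal/mol in electronic energy between the separate, relaxed molecules of the two sides at M06-2X/def2-TZVP//B3LYP-D3(BJ)/def2-SVP in the gas phase.

Back to the saddle point, for the shifts against the geometry's own level. Set against B3LYP-D3(BJ)/def2-SVP, M06-2X/6-31G(d)//B3LYP-D3(BJ)/def2-SVP raises the barrier, counted from the separated molecules, by 3.9 kcal/mol; both barriers are in electronic energy in the gas phase. Second shift: set against B3LYP-D3(BJ)/def2-SVP, M06-2X/def2-TZVP//B3LYP-D3(BJ)/def2-SVP raises the barrier, counted from the separated molecules, by 9.9 kcal/mol; both barriers are in electronic energy in the gas phase.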